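`CC(=O)O/[CH:4]=[CH:2]/[CH:6]=[CH:1]/C.O=C[CH:8]=[CH2:9]`

Ring first: at the saddle point the reacting atoms form a ring of six, with C1, C6, C2 and C4 from the diene `C/[CH:1]=[CH:6]/[CH:2]=[CH:4]/OC(C)=O` and C8 and C9 from `[CH2:9]=[CH:8]C=O`. The transition state is endo, with the aldehyde's carbonyl group s-cis to the C9-C8 double bond. Reading the drawn ends of the system: C1 carries the methyl group, C4 carries the acetoxy group, C8 carries the aldehyde group and C9 is a methylene end. C1-C9 forms, and C4-C8 forms. C6-C2 rises to a double bond. C1-C6 drops to a single bond, C2-C4 drops to a single bond, and C9-C8 drops to a single bond. What comes out is `CC(=O)O[C@@H]1C=C[C@H](C)C[C@@H]1C=O`, a six-membered ring as drawn.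

Where the structures come from: the saddle point and the minima on both sides were optimised at B3LYP-D3(BJ)/def2-SVP, in gas phase. The two other levels, B3LYP/def2-SVP and PBE0-D3(BJ)/def2-SVP, are single points on those structures. Open questions for later me: how high is the barrier at each level, what does each level give for the whole reaction, and how many kcal/mol separate the levels?

Convention for these notes: unless something else is named, an energy here is an electronic energy at B3LYP-D3(BJ)/def2-SVP in the gas phase, and a barrier is counted from the separated molecules.

Start with the level of the optimisation itself, where the step carries a 7.7 kcal/mol barrier in electronic energy above the separated molecules at B3LYP-D3(BJ)/def2-SVP in the gas phase. The first single point gives the step an 18.9 kcal/mol barrier in electronic energy above the separated molecules at B3LYP/def2-SVP//B3LYP-D3(BJ)/def2-SVP in the gas phase. The second single point gives it a 6.0 kcal/mol barrier in electronic energy above the separated molecules at PBE0-D3(BJ)/def2-SVP//B3LYP-D3(BJ)/def2-SVP in the gas phase.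

Now the other end of the step, the product against the two starting molecules. The level of the optimisation gives a -41.2 kcal/mol reaction energy in electronic energy between the separate, relaxed molecules of the two sides at B3LYP-D3(BJ)/def2-SVP in the gas phase. The first single point comes out with a -31.0 kcal/mol reaction energy in electronic energy between the separate, relaxed molecules of the two sides at B3LYP/def2-SVP//B3LYP-D3(BJ)/def2-SVP in the gas phase. The second one comes out with a -50.6 kcal/mol reaction energy in electronic energy between the separate, relaxed molecules of the two sides at PBE0-D3(BJ)/def2-SVP//B3LYP-D3(BJ)/def2-SVP in the gas phase.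

Back to the barrier, for the shifts, in the same sequence of levels. The dispersion term gets its own line: at B3LYP-D3(BJ)/def2-SVP, in electronic energy, the D3(BJ) dispersion term lowers the barrier, counted from the separated molecules, by 11.2 kcal/mol. For the remaining level, set against B3LYP-D3(BJ)/def2-SVP, PBE0-D3(BJ)/def2-SVP//B3LYP-D3(BJ)/def2-SVP lowers the barrier, counted from the separated molecules, by 1.7 kcal/mol, both in electronic energy in the gas phase.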